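Exam question: describe how the reaction `C/[CH:8]=[CH:1]/[CH2:3][O:6]/[CH:7]=[CH:5]\Cc1ccccc1>>C[C@@H:8]([CH:1]=[CH2:3])[C@H:5](Cc1ccccc1)[CH:7]=[O:6]` runs along its path, from the bonds that change to the height of its barrier.

Answer: O6 links two carbon chains. On one side stands C3, a methylene carbon joined to C1; C1 is double-bonded to C8, and C8 carries a methyl group. On the other side stands C7, double-bonded to C5, and C5 carries a benzyl group. The reacting chain thus runs C8, C1, C3, O6, C7, C5, and its two ends are the carbons that bear these substituents. As drawn, C5-C8 forms and O6-C3 breaks. C7-O6 rises to a double bond, which gives an aldehyde group, and C3-C1 rises to a double bond, which gives a vinyl group. C5-C7 drops to a single bond and C1-C8 drops to a single bond. In the product C5 holds the benzyl group and the aldehyde group, and C8 holds the methyl group and the vinyl group.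

The step drawn here, read from left to right, is a Claisen-type [3,3]-sigmatropic rearrangement of an allyl vinyl or allyl aryl ether, sulfide or amine.

In the calculation the six atoms C8, C1, C3, O6, C7 and C5 form a ring at the transition state, and its shape is a chair.

Throughout, unless something else is named, barriers are counted from the minimum at the reactant end of the path and given in electronic energy, in the gas phase, at B3LYP-D3(BJ)/def2-SVP. By bond order is meant the Wiberg bond order in the IAO basis.

Look at the distance between C5 and C8 and the one between O6 and C3: the point at 26% of the stretch of the path in which the bonds change has an electronic energy at B3LYP-D3(BJ)/def2-SVP in the gas phase of 23.3 kcal/mol above the minimum at the reactant end of the path, with 2.56 Å for C5-C8 (bond order 0.15), 1.82 Å for O6-C3 (0.58).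

Where does the transition state lie? The transition state is reached at 40% of the stretch of the path in which the bonds change.

Does that place count as early, central or late? Early or late is judged here by the bond orders: on average the two forming and breaking bonds have come 44% of their way at the transition state (early under 40%, late over 60%), which makes it central; the place on the way, in per cent of the stretch, is a second measure.

How high does the transition state stand? The calculation arrives at a barrier that comes to 25.5 kcal/mol above the minimum at the reactant end of the path, in electronic energy at B3LYP-D3(BJ)/def2-SVP in the gas phase. Beside it stands a barrier that comes to 31.3 kcal/mol above the minimum at the reactant end of the path, in electronic energy at ωB97M-V/def2-TZVP//B3LYP-D3(BJ)/def2-SVP in the gas phase.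

Do the two bonds change together or one after the other? Along the path O6-C3 changes before C5-C8. The path has a single stage.

At which places on the stretch does each bond reach the midpoint of its change? O6-C3 reaches half of its change at 34% of the stretch of the path in which the bonds change, and C5-C8 reaches half of its change at 57% of that stretch.

Now C5-C8 and O6-C3 again: the point at 76% of the stretch of the path in which the bonds change has an electronic energy at B3LYP-D3(BJ)/def2-SVP in the gas phase of 13.4 kcal/mol above the minimum at the reactant end of the path, with 2.00 Å for C5-C8 (bond order 0.68), 2.36 Å for O6-C3 (0.08). The path goes on beyond the point at 76% of that stretch: the energy there is still 27.5 kcal/mol above the minimum at the product end of the path. For the whole step the calculation gives a reaction energy that comes to -14.1 kcal/mol between the minima at the two ends of the path, in electronic energy at B3LYP-D3(BJ)/def2-SVP in the gas phase.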